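A: One look at the structures: `C=[N:7][CH:4](N)[C:8](C)(O)[OH:2]>>C=[N:7][C:8](C)(O)[CH:4](N)[OH:2]`. The forecaster pictured a double shift across the carbon-carbon bond between C4 and C8.

B: What do the drawn structures fix for certain?

A: C4 carries the amino group and the imine nitrogen N7. C8 carries the methyl group, a hydroxyl group and the second hydroxyl oxygen, O2. C4-N7 and C8-O2 break, while C8-N7 and C4-O2 form. The reacting atoms form a ring of four atoms at the transition state.

B: How costly would that exchange be?

A: The forecaster judged it intrinsically costly, with both carbons momentarily close to pentacoordinate. It expected the lone pairs of the groups on C4 and C8 to soften that cost somewhat.

B: And what shape should the transition state have?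

A: The forecaster judged the two ends close in stability, so the transition state should sit near the middle of the path. The forecaster pictured a nearly symmetric bridge in which N7 and O2 would stand at similar distances from C8.

B: Let us go to the calculation. What are the terms for its energies?

A: The level is ωB97M-V/def2-TZVP//B3LYP-D3(BJ)/def2-SVP in the gas phase and the energies are given in electronic energy, unless something else is named; a barrier is counted from the minimum at the reactant end of the path.

B: How high is the climb?

A: The climb comes out as a barrier of 96.3 kcal/mol in electronic energy above the minimum at the reactant end of the path at ωB97M-V/def2-TZVP//B3LYP-D3(BJ)/def2-SVP in the gas phase. The blind forecast of 48.0 kcal/mol for the barrier in electronic energy above the minimum at the reactant end of the path at ωB97M-V/def2-TZVP//B3LYP-D3(BJ)/def2-SVP in the gas phase was 48.3 kcal/mol too low.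

B: How do the two ends of the path compare in energy?

A: Here the calculation has a reaction energy of 4.0 kcal/mol in electronic energy between the minima at the two ends of the path at ωB97M-V/def2-TZVP//B3LYP-D3(BJ)/def2-SVP in the gas phase. At this level, those two minima lie somewhat further apart in energy than the forecaster judged.

B: Now the saddle point. What characterises it?

A: The optimised structure has a single imaginary frequency of 670i cm-1, and the path has a single stage.

B: What about the new bond at C8?

A: That bond appears with C8-N7 at 2.25 Å at the transition state. The forecast of 2.05 Å for C8-N7 was 0.20 Å too short.

B: And the bond that O2 is leaving?

A: It starts from C8-O2 at 1.40 Å at the reactant end of the path and reaches C8-O2 at 2.04 Å at the transition state. The forecast of 2.00 Å for C8-O2 was 0.04 Å too short, which counts as a hit.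

B: Which bonds carry the motion of the imaginary mode?

A: C8-O2 makes up 31% of the stretching of the four forming and breaking bonds in the imaginary mode, and C8-N7 makes up 29% of the stretching of the four forming and breaking bonds in the imaginary mode. Then, C4-O2 makes up 22% of the stretching of the four forming and breaking bonds in the imaginary mode, and C4-N7 makes up 19% of the stretching of the four forming and breaking bonds in the imaginary mode.

B: Can we put electrons on this geometry?

A: Yes, and by bond order is meant the Wiberg bond order in the IAO basis, by charge the IAO charge, at B3LYP-D3(BJ)/def2-SVP. For the oxygen, the calculation assigns O2 with a charge of -0.55 e at the reactant end of the path and O2 with a charge of -0.74 e at the transition state. For the nitrogen, it assigns N7 with a charge of -0.26 e at the reactant end of the path and N7 with a charge of -0.45 e at the transition state.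

B: How far has each bond come?

A: Among the breaking pair, C8-O2 stands at 73% of its change in bond order, and C4-N7 stands at 83% of its change in bond order. Among the forming pair, C8-N7 stands at 23% of its change in bond order, and C4-O2 stands at 26% of its change in bond order.

B: And for all four at once?

A: On average the four forming and breaking bonds stand at 51% of their change in bond order, and the saddle point carries a synchronicity of 0.65 at the transition state. The blind forecast that the transition state would be central holds: the transition state is central.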